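`Fc1ccccc1[C@@H:6]([F:5])[CH2:3][SiH3:8]`

Si8-F5 has to be made, Si8-C3 and C6-F5 have to be broken: those are the bonds you carry to this reaction, `Fc1ccccc1[C@@H:6]([F:5])[CH2:3][SiH3:8]>>Fc1ccccc1[CH:6]=[CH2:3].[F:5][SiH3:8]`. The step drawn here, read from left to right, is a four-centre beta-elimination of a 2-substituted ethylsilane. What are you looking at on the left? It is one molecule, a benzene ring with two substituents on neighbouring ring carbons: a fluorine atom and a side chain that begins at C6. What sits at C6? The ring, one hydrogen, F5 and C3, and as drawn C6 is a stereocentre. C3 is a methylene carbon bonded to C6 and Si8. And Si8? It is a silicon atom that bears three hydrogens beside C3. Read along the chain and you meet F5, C6, C3 and Si8, with F5 and Si8 on neighbouring carbons. What stands on the right? Two molecules. One is an alkene, in which C3-C6 rises to a double bond; C6 now bears the ring and one hydrogen beside C3, and C3 is a terminal methylene group. The other is a fluorosilane, in which Si8 bears F5 and three hydrogens. The two barriers are taken from the reactant at its lowest located minimum; one level serves throughout, B3LYP-D3(BJ)/def2-SVP, for geometries and harmonic frequencies too; free energies are for an ideal gas at 1 atm, 298.15 K; in this class one molecule passes through the saddle point. To the electronic barrier are added the changes in zero-point energy and thermal enthalpy and the entropy term, which is minus the temperature times the change in entropy. This step has an electronic barrier of 32.4 kcal/mol; in free energy it stands at 30.6 kcal/mol: a correction of -1.8 kcal/mol. A lone molecule gives up neither its translation nor much of its rotation on the way up, so the entropy term stays small: -0.3 kcal/mol. 138 steps of the class are counted: their median correction is -1.3 kcal/mol, and four of five run from -2.0 kcal/mol to -0.7 kcal/mol; this step's correction lies inside that range. With only the electronic barrier of a further step in hand: take off 1.3 kcal/mol, keep 0.7 kcal/mol as margin; at least four of five counted steps lay inside. Here: 32.4 kcal/mol less 1.3 kcal/mol leaves 31.1 kcal/mol, against 30.6 kcal/mol computed: 0.5 kcal/mol apart, inside the margin.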